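The bonds to be made and broken are read off the drawn step, `C/[CH:2]=[N+:6]1\CCC(=O)[N-:5]1.N#CC[N:9]=[CH2:3]>>C[C@H:2]1[N:6]2CCC(=O)[N:5]2[N:9](CC#N)[CH2:3]1`. C2-C3 and N5-N9 form. C2-N6 drops to a single bond, and C3-N9 drops to a single bond as well; nothing in the drawing breaks outright. The step drawn here, read from left to right, is a 1,3-dipolar cycloaddition of an azomethine imine to an imine. This way round is one of two ways in which these two partners could add; calculation alone does not settle which way such partners take in an experiment.

In the structures, partner A is `C/[CH:2]=[N+:6]1\CCC(=O)[N-:5]1`, which bears C2, N5 and N6, and partner B is `[CH2:3]=[N:9]CC#N`, which bears C3 and N9. Partner A has a ring of five members. In that ring, N6 carries the formal positive charge and N5 the formal negative charge, and N5 is bonded to the carbon of a carbonyl group. C2 bears a methyl group. In partner B, C3 is a methylene end and N9 bears a cyanomethyl group. The product gains a second ring of five members.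

What does this leave open? Is there one passage over a single saddle point, and which new bond has come further there? Where does that point lie between the two ends? Which way does electron density move, what does each partner pay to reach this geometry, how high is the climb, and where does the step end?

For what comes next, the charges are IAO charges and the bond orders are of Wiberg's kind, in the IAO basis, at B3LYP-D3(BJ)/def2-SVP. In the calculation, the path has a single stage, and the saddle point has a single imaginary frequency of 476i cm-1. Its optimised structure has C2-C3 at 1.94 Å and N5-N9 at 2.24 Å at the transition state. C2-C3 has made 55% of its change in bond order, and N5-N9 has made 28% of its change in bond order. Put directly, at the transition state, N5-N9 is less advanced than C2-C3. The motion across the saddle point carries the same contrast: of the stretching of the two forming bonds in the imaginary mode, C2-C3 makes up 85%. The two forming bonds have made 41% of their change in bond order on average at the transition state, and the transition state is central. The two bonds drawn double in the partners have a C2-N6 bond order of 1.23 at the transition state and a C3-N9 bond order of 1.46.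

Now the electrons at the two ends of the new N5-N9 contact. Partner A offers N5 with a charge of -0.37 e at the reactant end of the path and N5 with a charge of -0.25 e at the transition state. Partner B offers N9 with a charge of -0.22 e at the reactant end of the path and N9 with a charge of -0.29 e at the transition state.

Energies come in here, and for them, the setting, unless another is named: electronic energy, ωB97M-V/def2-TZVP//B3LYP-D3(BJ)/def2-SVP, the gas phase, with a barrier measured from the separated molecules. The climb to the saddle point comes out as a barrier of 9.9 kcal/mol at ωB97M-V/def2-TZVP//B3LYP-D3(BJ)/def2-SVP in the gas phase, in electronic energy, above the separated molecules. The split into cost and return is available at the level of the geometries: the 19.3 kcal/mol of electronic energy to distort partner A, the 13.1 kcal/mol of electronic energy to distort partner B and the electronic interaction energy of -28.1 kcal/mol between them add up to the barrier of 4.3 kcal/mol in electronic energy above the separated molecules at B3LYP-D3(BJ)/def2-SVP in the gas phase. Between the two partners, the electronic distortion energy of partner B at B3LYP-D3(BJ)/def2-SVP in the gas phase, 13.1 kcal/mol, is smaller than that of partner A, 19.3 kcal/mol. The path ends with a reaction energy of -18.3 kcal/mol at ωB97M-V/def2-TZVP//B3LYP-D3(BJ)/def2-SVP in the gas phase, in electronic energy, between the separate, relaxed molecules of the two sides.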